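`C[Si](C)(C)[N:6]=[N+:1]=[N-:8].c1cc([C:9]#[CH:5])co1`

Five atoms make up the ring in which the bonds change: N6, N1 and N8 of the azide chain, and C9 and C5 of the alkyne, as labelled in `C[Si](C)(C)[N:6]=[N+:1]=[N-:8].c1cc([C:9]#[CH:5])co1>>C[Si](C)(C)[n:6]1[n:1][n:8][c:9](-c2ccoc2)[cH:5]1`. As drawn, from left to right, this step is a 1,3-dipolar cycloaddition of an azide to an alkyne. I start from the drawing, the way I read any scheme. The trimethylsilyl group is bonded to N6, N1 carries the formal plus charge and N8 the formal minus charge. On the other partner, the furan ring is bonded to C9, and C5 carries the hydrogen of the alkyne. Two bonds form, N6-C5 and N8-C9. The new N6-C5 bond joins the nitrogen bearing silicon to the carbon bearing hydrogen, and the new N8-C9 bond joins the end nitrogen to the carbon bearing the furan ring. N6-N1 and N1-N8 are drawn as double bonds in the azide, and C5-C9 as the triple bond of the alkyne. Each of them stands in the new ring as drawn. In that ring, C5 lies between the atom bearing silicon and the atom bearing the furan ring. The formal charges of the azide are gone from the drawing on the right.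

Three things are open to me: where the transition state lies on the path, how high it stands, and how far the forming bonds have come by then. To read the numbers, unless something else is named, barriers are counted from the complex of the two partners and given in electronic energy, in the gas phase, at B3LYP-D3(BJ)/def2-SVP. For the bonds, by bond order is meant the Wiberg bond order in the IAO basis, by charge the IAO charge. The path has a single stage.

The atoms to watch on the climb are the pairs N6 and C5, and N8 and C9: at 25% of the stretch of the path in which the bonds change, the electronic energy at B3LYP-D3(BJ)/def2-SVP in the gas phase is 23.2 kcal/mol above the complex of the two partners, with N6-C5 at 2.19 Å (bond order 0.24), N8-C9 at 2.29 Å (0.22).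

Where does the transition state lie? The transition state lies at 32% of the stretch of the path in which the bonds change.

How high is the barrier? The calculation gives a barrier of 23.8 kcal/mol in electronic energy above the complex of the two partners at B3LYP-D3(BJ)/def2-SVP in the gas phase. Beside it stands a barrier of 27.0 kcal/mol in electronic energy above the complex of the two partners at ωB97M-V/def2-TZVP//B3LYP-D3(BJ)/def2-SVP in the gas phase.

How far have the two forming bonds come at the transition state, and does that count as early or late? Early or late is judged here by the bond orders: on average the two forming bonds have come 24% of their way at the transition state (early under 40%, late over 60%), which makes it early; the place on the way, in per cent of the stretch, is a second measure.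

Past the top, the bonds to look at are N6-C5 and N8-C9: at 96% of the stretch of the path in which the bonds change, the electronic energy at B3LYP-D3(BJ)/def2-SVP in the gas phase is 40.4 kcal/mol below the complex of the two partners, with N6-C5 at 1.46 Å (bond order 1.18), N8-C9 at 1.48 Å (1.18). From the point at 96% of that stretch the energy has 19.8 kcal/mol yet to fall to the minimum at the product end of the path. The calculation gives a reaction energy of -60.2 kcal/mol in electronic energy between the minima at the two ends of the path at B3LYP-D3(BJ)/def2-SVP in the gas phase.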